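In the nitrile imine `C[N-:6][N+:1]#[C:8]C(F)(F)F`, a methyl group sits on N6, which carries the formal negative charge, and a trifluoromethyl group sits on C8, the carbon at the far terminus; N1, with the formal positive charge, stands between them. In the ketone `C[C:2](c1cccs1)=[O:3]`, the carbonyl carbon C2 bears a methyl group and a thiophene ring, attached through the ring carbon next to sulfur, and O3 is the carbonyl oxygen. The product as drawn is `C[N:6]1[N:1]=[C:8](C(F)(F)F)[O:3][C@@:2]1(C)c1cccs1`. The step drawn here, read from left to right, is a 1,3-dipolar cycloaddition of a nitrile imine to a carbonyl group.

The termini of the three-atom unit are N6 and C8, and the two atoms of the carbonyl group are their partners. The C8-O3 bond forms at one terminus, and the N6-C2 bond forms at the other. These two new bonds close a five-membered ring made up of N6, N1, C8, O3 and C2. In the drawing, C8-N1 drops from a triple to a double bond, and O3-C2 drops to a single bond. The formal charges on N6 and N1 are absent from the product, which is a neutral molecule. C2 has three neighbours in the ketone and four in the product: N6, O3, the methyl carbon and the thiophene ring. It is drawn there as a stereocentre with one defined configuration. C8 in the product carries the trifluoromethyl group beside its bonds to O3 and N1.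

Every barrier is taken from the separated molecules; every barrier here is an electronic energy at B3LYP-D3(BJ)/def2-SVP; nothing was optimised in a solvent model: the gas-phase geometries are kept, and the energy in such a model is computed on them as they are. For this step the calculation gives a barrier of 4.5 kcal/mol in the gas phase and of 8.4 kcal/mol in a conductor-like polarizable continuum model of acetonitrile: a change of +3.9 kcal/mol. Across the 54 steps counted in this class, this change of medium moves the barrier by +2.9 kcal/mol in the median; +1.8 kcal/mol to +4.0 kcal/mol covers eight of ten steps; this step is one of the counted; it lies within that span. Turning to a further step of this class, add 2.9 kcal/mol to the value in the gas phase, and the result estimates that step's barrier in the conductor-like model of acetonitrile; the margin on that is 1.1 kcal/mol, the farthest that the span runs from its median; no error of a continuum model is in that margin, only the spread of the shift. Taking this step as the case, 4.5 kcal/mol plus 2.9 kcal/mol is 7.4 kcal/mol, while the conductor-like model of acetonitrile gives 8.4 kcal/mol, and that leaves 1.0 kcal/mol, inside the margin; had nothing been added, 3.9 kcal/mol would lie between the two.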